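Notes for later, nitrone plus alkene. Start with what sits where. In the nitrone `[CH2:7]=[N+:3]([O-:4])CC(=O)OC` the central N3 carries the formal positive charge and O4 the formal negative charge. C7 is a plain methylene end, double-bonded to N3. The third substituent on N3 is a methylene arm that ends in the methyl ester group. In the partner `[CH2:6]=[CH:1]C(F)(F)F`, C1 bears the trifluoromethyl group and one hydrogen, and C6 is the other alkene carbon, again a plain methylene end. Labelled, the whole step runs `COC(=O)C[N+:3](=[CH2:7])[O-:4].FC(F)(F)[CH:1]=[CH2:6]>>COC(=O)C[N:3]1[CH2:7][C@H:1](C(F)(F)F)[CH2:6][O:4]1`.

As drawn, from left to right, this step is a 1,3-dipolar cycloaddition of a nitrone to an alkene.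

Reading the drawing: C7 is joined to C1 and O4 to C6, so two new bonds form, C7-C1 and O4-C6. C7-N3 drops to a single bond, and C1-C6 drops to a single bond. The product `COC(=O)C[N:3]1[CH2:7][C@H:1](C(F)(F)F)[CH2:6][O:4]1` has a five-membered ring, made of N3, C7, C1, C6 and O4, with oxygen bonded directly to nitrogen. The ester arm stays on N3 and the trifluoromethyl group stays on C1, which is a stereocentre as drawn. The path studied here is the exo one, with the trifluoromethyl group as the reference group.

Conventions for the numbers: what follows is electronic energy at B3LYP-D3(BJ)/def2-SVP in the gas phase, with each barrier counted from the complex of the two partners, wherever nothing else is named. Likewise, the bond orders are of Wiberg's kind, in the IAO basis.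

Now walk the path from the reactant end, watching C7-C1 and O4-C6. At 23% of the stretch of the path in which the bonds change, the electronic energy at B3LYP-D3(BJ)/def2-SVP in the gas phase is 4.8 kcal/mol above the complex of the two partners, with C7-C1 at 2.65 Å (bond order 0.09), O4-C6 at 2.40 Å (0.13).

Where does the transition state lie on this stretch? The transition state lies at 54% of the stretch of the path in which the bonds change. How high does it stand? The climb to it is a 9.5 kcal/mol barrier in electronic energy above the complex of the two partners at B3LYP-D3(BJ)/def2-SVP in the gas phase. Beside that stands a 12.1 kcal/mol barrier in electronic energy above the complex of the two partners at ωB97M-V/def2-TZVP//B3LYP-D3(BJ)/def2-SVP in the gas phase.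

How far have the two forming bonds come at that saddle point? Early or late is judged here by the bond orders: on average the two forming bonds have come 36% of their way at the transition state (early under 40%, late over 60%), which makes it early; the place on the way, in per cent of the stretch, is a second measure.

Do O4-C6 and C7-C1 change together or one after the other? Along the path O4-C6 and C7-C1 change together. Taking each bond on its own, O4-C6 is half changed at 62% of the stretch of the path in which the bonds change, and C7-C1 is half changed at 63% of that stretch. The path runs in one stage.

Back to C7-C1 and O4-C6, past the saddle point. At 74% of the stretch of the path in which the bonds change, the electronic energy at B3LYP-D3(BJ)/def2-SVP in the gas phase is 3.1 kcal/mol above the complex of the two partners, with C7-C1 at 1.97 Å (bond order 0.66), O4-C6 at 1.85 Å (0.65). The point at 74% of that stretch is not the path's end: its energy stands 31.9 kcal/mol above the minimum at the product end of the path. The calculation finds a reaction energy of -28.8 kcal/mol in electronic energy between the minima at the two ends of the path at B3LYP-D3(BJ)/def2-SVP in the gas phase.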